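Look at what sits on the reacting atoms in `[N-:8]=[N+:1]=[O:3].C=CCOC(=O)[CH:9]=[CH2:2]>>C=CCOC(=O)[C@@H:9]1[O:3][N:1]=[N:8][CH2:2]1`. The alkene is the allyl ester of acrylic acid: C9 carries one hydrogen and the ester group, whose single-bonded oxygen bears the allyl group, and C2 is a bare methylene end. What about the other molecule? That is nitrous oxide, a chain of three atoms with O3 at one end, N8 at the other and N1 between them; as drawn, N1 has a positive formal charge and N8 a negative one. The step drawn here, read from left to right, is a 1,3-dipolar cycloaddition of nitrous oxide to an alkene. Which bonds must you draw? Two bonds form, O3-C9 and N8-C2. C9-C2 drops to a single bond, and O3-N1 drops to a single bond. What do you find new in the product? A five-membered ring of C9, O3, N1, N8 and C2, and the formal charges are gone. C9 now bears O3 beside the ester group, and C2, still a methylene group, bears N8. On geometries from B3LYP-D3(BJ)/def2-SVP throughout: electronic energies in the gas phase, with barriers from the separated molecules. This step's barrier is 30.6 kcal/mol at M06-2X/def2-TZVP and 28.0 kcal/mol at ωB97M-V/def2-TZVP: it moves by -2.6 kcal/mol. Over 79 steps of the class, computed alike, that change has a median of -3.1 kcal/mol; its middle eight tenths run from -3.5 kcal/mol to -2.7 kcal/mol: this step lies over the upper end of that span. For a next step of this class computed alike, add the class's median to its barrier at M06-2X/def2-TZVP and allow 0.4 kcal/mol either way for the barrier at ωB97M-V/def2-TZVP: eight of ten or more of the counted steps lay inside. Left as it stands, this step's 30.6 kcal/mol at M06-2X/def2-TZVP lies 2.6 kcal/mol from its barrier at ωB97M-V/def2-TZVP; the sum with the median, 27.5 kcal/mol, is 0.5 kcal/mol off, outside the allowance. This step is one of the 79 steps counted.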